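`[N:1](/[CH:4]=[CH2:3])=[NH+:7]/[CH2-:6]`

C6-C3 forms. That is the one new bond I have to make, and no bond breaks. I start from `[N:1](/[CH:4]=[CH2:3])=[NH+:7]/[CH2-:6]`. C6 is the methylene end with the formal negative charge. It hangs on N7, which carries the formal positive charge and a hydrogen. N7 is double-bonded to N1. N1 holds C4, and C4 is double-bonded to the terminal methylene C3. The chain therefore runs C6, N7, N1, C4, C3, and its two ends are the atoms that must meet.

Now the product, `[N:1]1=[CH:4][CH2:3][CH2:6][NH:7]1`. The formal charges are gone. C3-C4 drops to a single bond. C4-N1 rises to a double bond, and N1-N7 drops to a single bond. I write the whole step down once: `[N:1](/[CH:4]=[CH2:3])=[NH+:7]/[CH2-:6]>>[N:1]1=[CH:4][CH2:3][CH2:6][NH:7]1`. At the saddle point the reacting atoms form a ring of five atoms.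

The saddle point and the minima on both sides of it were optimised at B3LYP-D3(BJ)/def2-SVP. Every other level is a single point on those geometries. That leaves me with questions. How high is the climb from the open chain to the saddle point? By how much does that number move when I change the level? Which way does it move? I leave these open until the energies are in front of me.

I need a convention before any energy: barriers are counted from the minimum at the reactant end of the path; unless something else is named they are given in electronic energy, in the gas phase, at B3LYP-D3(BJ)/def2-SVP.

I take the shifts before the barriers themselves. I begin with M06-2X: going from B3LYP-D3(BJ)/def2-SVP to M06-2X/def2-TZVP//B3LYP-D3(BJ)/def2-SVP, in electronic energy in the gas phase, moves the barrier, counted from the minimum at the reactant end of the path, by 0.0 kcal/mol, which counts as about the same. Then comes the other single-point level: going from B3LYP-D3(BJ)/def2-SVP to ωB97M-V/def2-TZVP//B3LYP-D3(BJ)/def2-SVP, in electronic energy in the gas phase, lowers the barrier, counted from the minimum at the reactant end of the path, by 1.4 kcal/mol.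

Now the barriers, in the same order of levels. For this ring closure, with the saddle point and the minima on both sides kept as optimised at B3LYP-D3(BJ)/def2-SVP, the barrier in electronic energy above the minimum at the reactant end of the path in the gas phase comes to 14.0 kcal/mol at B3LYP-D3(BJ)/def2-SVP, 14.0 kcal/mol at M06-2X/def2-TZVP and 12.6 kcal/mol at ωB97M-V/def2-TZVP.

The reaction energies get their own place. How much separates the open chain from the closed ring? At the geometry's own level the calculation finds a reaction energy of -35.3 kcal/mol in electronic energy between the minima at the two ends of the path at B3LYP-D3(BJ)/def2-SVP in the gas phase. The next level in my order yields a reaction energy of -40.1 kcal/mol in electronic energy between the minima at the two ends of the path at M06-2X/def2-TZVP//B3LYP-D3(BJ)/def2-SVP in the gas phase. The remaining single points come to a reaction energy of -43.1 kcal/mol in electronic energy between the minima at the two ends of the path at ωB97M-V/def2-TZVP//B3LYP-D3(BJ)/def2-SVP in the gas phase.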